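Bonds to make, read off `C[CH:4]=[N+:3]=[N-:1].COC(=O)[CH:6]=[C:7](C)C>>COC(=O)[C@@H:6]1[N:1]=[N:3][C@@H:4](C)[C:7]1(C)C`: C4-C7 forms and N1-C6 forms. Bonds to give up: none breaks outright, but C4-N3 drops to a single bond and C7-C6 drops to a single bond.

The first molecule is diazoethane, a three-atom chain of C4, N3 and N1, drawn with double bonds along it. The central N3 has a formal plus charge and the terminal N1 has a formal minus charge. C4 is the carbon end of the chain and carries one methyl group and one hydrogen.

The second molecule is an alkene and a methyl ester, with C6 and C7 as its two alkene carbons. C6 bears one hydrogen and the ester group, whose carbonyl carbon is bonded directly to C6. C7 bears two methyl groups and no hydrogen.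

The product is a neutral molecule with a new five-membered ring, in which N1 and N3 sit side by side, doubly bonded. C7 is now a ring carbon bonded to four carbons, and C4 and C6 are stereocentres, each bearing one hydrogen.

39 reactions that we have computed ourselves make up a card (a summary in numbers, counted over reactions of one class) of this reaction's class: each is, as drawn, a 1,3-dipolar cycloaddition of a diazo compound to an alkene; these reactions all pair a diazo compound with an (E)-1,2-disubstituted alkene, a (Z)-1,2-disubstituted or trisubstituted alkene, a cyclopropene, or a doubly activated cyclic alkene; their size: 9 to 12 non-hydrogen atoms in all. All energies here are electronic, at ωB97M-V/def2-TZVP//B3LYP-D3(BJ)/def2-SVP in the gas phase, and a barrier is measured from the separated molecules. The card's median barrier is 10.6 kcal/mol, and eight of ten of its barriers lie between 6.7 kcal/mol and 15.2 kcal/mol. Tried on its own members, each left out in turn, the median of the others misses the calculated barrier by 2.9 kcal/mol on the mean; 38% of these estimates lie within two kcal/mol. The estimate for this reaction is 10.5 kcal/mol: the median of the members beside it. Computed for this reaction itself, the barrier is 13.3 kcal/mol. The range of eight in ten of the card's barriers has this one inside it. The estimate missed by 2.8 kcal/mol, too low; that is about as large as the card's mean error of 2.9 kcal/mol. At the saddle point, eight of ten of the card's reactions show C4-C7 at 2.13 Å to 2.32 Å; estimate 2.23 Å, calculation 2.17 Å; eight of ten of the card's reactions show N1-C6 at 2.16 Å to 2.43 Å; estimate 2.30 Å, calculation 2.40 Å.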